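Notes to self on the fluorinated ketene meeting the aldehyde, the step being `O=[C:4]=[CH:3]F.COC(=O)OC[CH:2]=[O:5]>>COC(=O)OC[C@H:2]1[C@H:3](F)[C:4](=O)[O:5]1`. Start with what is drawn. In `O=[C:4]=[CH:3]F`, C3 carries the fluorine and one hydrogen and is double-bonded to C4, and C4 also has a double bond to its terminal oxygen. In `COC(=O)OC[CH:2]=[O:5]`, C2 carries one hydrogen and is double-bonded to O5. A methylene group sits on C2. From that methylene the chain runs through an oxygen to the carbonate group, which ends in a methoxy group.

Two bonds form here: C3-C2 forms, and C4-O5 forms. C3-C4 drops to a single bond, and C2-O5 drops to a single bond. The product `COC(=O)OC[C@@H]1OC(=O)[C@H]1F` has a four-membered ring, with the fluorine and the carbonate arm on neighbouring ring carbons.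

So what do I mean when I write down "the barrier" for this step? How high does the saddle point stand above the two separated molecules? And if the structures stay exactly as they are and only the method for the energy changes, how far does that figure move, and in which direction?

Fixing my convention for these notes: what follows is electronic energy at ωB97M-V/def2-TZVP on geometries from B3LYP-D3(BJ)/def2-SVP in the gas phase wherever nothing else is named, with each barrier counted from the separated molecules. On that footing the calculation assigns this step a barrier of 12.1 kcal/mol in electronic energy above the separated molecules at ωB97M-V/def2-TZVP//B3LYP-D3(BJ)/def2-SVP in the gas phase.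

Now keep the structures and swap the method. With the saddle point and the minima on both sides kept as optimised at B3LYP-D3(BJ)/def2-SVP, the barrier in electronic energy above the separated molecules in the gas phase comes to 7.6 kcal/mol at B3LYP-D3(BJ)/def2-SVP, 10.9 kcal/mol at M06-2X/6-31G(d), 13.3 kcal/mol at M06-2X/def2-TZVP, 7.5 kcal/mol at PBE0-D3(BJ)/def2-TZVP and 12.1 kcal/mol at ωB97M-V/def2-TZVP.

Each of these can also be read against the method that produced the geometries, taking them one at a time. Starting with the first of them, in electronic energy in the gas phase, the change from B3LYP-D3(BJ)/def2-SVP to M06-2X/6-31G(d)//B3LYP-D3(BJ)/def2-SVP raises the barrier, counted from the separated molecules, by 3.3 kcal/mol. Next on my list, in electronic energy in the gas phase, the change from B3LYP-D3(BJ)/def2-SVP to M06-2X/def2-TZVP//B3LYP-D3(BJ)/def2-SVP raises the barrier, counted from the separated molecules, by 5.7 kcal/mol. For the remaining hybrid functional, in electronic energy in the gas phase, the change from B3LYP-D3(BJ)/def2-SVP to PBE0-D3(BJ)/def2-TZVP//B3LYP-D3(BJ)/def2-SVP moves the barrier, counted from the separated molecules, by 0.1 kcal/mol, which counts as about the same.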